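Which bonds have to be made and broken, and between which labelled atoms, in `Br[C:6]#[N+:9][O-:4].C[C:7](c1ncco1)=[O:3]>>C[C@@:7]1(c2ncco2)[O:4][N:9]=[C:6](Br)[O:3]1`? As drawn, from left to right, this step is a 1,3-dipolar cycloaddition of a nitrile oxide to a carbonyl group.

The bonds to be made are C6-O3 and O4-C7. What gives way lies within two multiple bonds. O3-C7 drops to a single bond. C6-N9 is a triple bond on the left of the drawing and a double bond on the right.

What are the two molecules? `[O-:4][N+:9]#[C:6]Br` is a nitrile oxide in which C6 bears bromine and N9 links C6 to O4; N9 carries the formal positive charge and O4 the formal negative one. `C[C:7](=[O:3])c1ncco1` is a ketone. Its carbonyl carbon C7 bears a methyl group and an oxazole ring, attached through the ring carbon that lies between the ring nitrogen and the ring oxygen.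

What is new in the product? `C[C@@:7]1(c2ncco2)[O:4][N:9]=[C:6](Br)[O:3]1` holds a new five-membered ring of C7, O4, N9, C6 and O3, with the formal charges gone. C6 keeps its bromine, and C7 is now a stereocentre bearing two ring oxygens.

Geometries from B3LYP-D3(BJ)/def2-SVP; on them electronic energies in the gas phase, barriers from the separated molecules. This step's barrier reads 8.9 kcal/mol at B3LYP-D3(BJ)/def2-SVP and 11.1 kcal/mol at B3LYP-D3(BJ)/def2-TZVP, a move by +2.2 kcal/mol. Its class, 69 steps computed alike, has a median of +2.7 kcal/mol for that change, with eight of ten from +1.6 kcal/mol to +3.6 kcal/mol: this step lies inside that span. For a next step of this class computed alike, add the class's median to its barrier at B3LYP-D3(BJ)/def2-SVP and allow 1.1 kcal/mol either way for the barrier at B3LYP-D3(BJ)/def2-TZVP: the sum lay that near in eight of ten or more of the steps counted. With nothing added this step's barriers at B3LYP-D3(BJ)/def2-SVP and at B3LYP-D3(BJ)/def2-TZVP lie 2.2 kcal/mol apart; adding the median gives 11.6 kcal/mol and leaves 0.5 kcal/mol: within the allowance. This step belongs to the 69 steps counted.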